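I begin with the groups on the reacting atoms in `c1cc(C[CH:1]=[O+:4][BH3-:9])co1>>c1cc(C[CH2:1][O:4][BH2:9])co1`. C1 carries one hydrogen and a methylene joined to a furan ring. O4 stands between C1 and B9. B9 carries two hydrogens beside H9. On the left, O4 bears a formal plus charge and B9 a formal minus charge. On the right, both formal charges are gone. So H9-C1 forms and B9-H9 breaks. C1-O4 drops to a single bond.

As drawn, from left to right, this step is a hydride shift from boron to carbon in the Lewis adduct of a borane and a carbonyl compound.

What should I expect from the structures alone? The forecaster reasoned that the hydride stood next to an electrophilic carbon. It reasoned that the geometry of the adduct was already close to the transition state. The forecaster expected a fast transfer. It judged the ring of the transition state to be the main cost. The forecaster expected a downhill step. It reasoned that a weak dative bond and a boron-hydrogen bond would give way to a strong oxygen-boron bond and a carbon-hydrogen bond. It reasoned that the charge separation would disappear.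

Now I need numbers. Energies are given in electronic energy at ωB97M-V/def2-TZVP//B3LYP-D3(BJ)/def2-SVP in the gas phase, unless something else is named, and a barrier is counted from the reactant at its lowest located minimum.

I commit to one anchor. The calculation finds a barrier of 14.0 kcal/mol in electronic energy above the reactant at its lowest located minimum at ωB97M-V/def2-TZVP//B3LYP-D3(BJ)/def2-SVP in the gas phase.

The blind forecast of 7.0 kcal/mol for the barrier in electronic energy above the reactant at its lowest located minimum at ωB97M-V/def2-TZVP//B3LYP-D3(BJ)/def2-SVP in the gas phase lies 7.0 kcal/mol under the calculated value.

Next I change the kind of energy, one term at a time. Zero-point energy comes in, and I write down a barrier of 12.7 kcal/mol in electronic energy with zero-point energy above the reactant at its lowest located minimum at ωB97M-V/def2-TZVP//B3LYP-D3(BJ)/def2-SVP in the gas phase.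

Then I take a barrier of 12.5 kcal/mol in enthalpy above the reactant at its lowest located minimum at ωB97M-V/def2-TZVP//B3LYP-D3(BJ)/def2-SVP in the gas phase.

Next comes a barrier of 12.5 kcal/mol in free energy (harmonic, 1 atm) above the reactant at its lowest located minimum at ωB97M-V/def2-TZVP//B3LYP-D3(BJ)/def2-SVP in the gas phase.

Now the low modes. I arrive at a barrier of 12.7 kcal/mol in free energy (low modes after Grimme, 1 atm) above the reactant at its lowest located minimum at ωB97M-V/def2-TZVP//B3LYP-D3(BJ)/def2-SVP in the gas phase.

Going from electronic energy to free energy (low modes after Grimme, 1 atm) at B3LYP-D3(BJ)/def2-SVP in the gas phase lowers the barrier, counted from the reactant at its lowest located minimum, by 1.3 kcal/mol.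

One thing remains for the free energies. The standard state of a free energy for dissolved species is the reference concentration at which each species is taken to stand.

With that state I have a barrier of 12.5 kcal/mol in free energy (harmonic, 1 M) above the reactant at its lowest located minimum at ωB97M-V/def2-TZVP//B3LYP-D3(BJ)/def2-SVP in the gas phase.

The low-mode treatment gives a barrier of 12.7 kcal/mol in free energy (low modes after Grimme, 1 M) above the reactant at its lowest located minimum at ωB97M-V/def2-TZVP//B3LYP-D3(BJ)/def2-SVP in the gas phase.

Where does the count start? The minimum at the reactant end of the path is a starting point of its own. From there I count a barrier of 13.5 kcal/mol in electronic energy above the minimum at the reactant end of the path at ωB97M-V/def2-TZVP//B3LYP-D3(BJ)/def2-SVP in the gas phase.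

Now, where does the step lead?

The step has a reaction energy in electronic energy between the minima at the two ends of the path at ωB97M-V/def2-TZVP//B3LYP-D3(BJ)/def2-SVP in the gas phase that comes to -39.2 kcal/mol.

I record a reaction energy in electronic energy between the minima at the two ends of the path at B3LYP-D3(BJ)/def2-SVP in the gas phase that comes to -38.5 kcal/mol.

I add a reaction energy in electronic energy between the separate, relaxed molecules of the two sides at ωB97M-V/def2-TZVP//B3LYP-D3(BJ)/def2-SVP in the gas phase that comes to -39.8 kcal/mol.

The blind forecast of -38.0 kcal/mol for the reaction energy in electronic energy between the separate, relaxed molecules of the two sides at ωB97M-V/def2-TZVP//B3LYP-D3(BJ)/def2-SVP in the gas phase lies 1.8 kcal/mol over the calculated value and counts as a hit.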